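`Br[C:7]#[N+:4][O-:2].O=C[C:8](F)=[CH2:3]>>O=C[C@:8]1(F)[O:2][N:4]=[C:7](Br)[CH2:3]1`

`N#C[C:7]#[N+:4][O-:2].O=C[C:8](F)=[CH2:3]>>N#C[C:7]1=[N:4][O:2][C@:8](F)(C=O)[CH2:3]1`

As drawn, from left to right, either reaction is a 1,3-dipolar cycloaddition of a nitrile oxide to an alkene.

The two structures differ at one place: the group on C7, a bromine atom in the bromo member and a cyano group in the cyano member. In each member the nitrile oxide is a chain of C7, N4 and O2, drawn with a triple bond C7-N4, a positive formal charge on N4 and a negative formal charge on O2. The partner is the same in the two reactions: an alkene whose C3 is a methylene end and whose C8 bears a fluorine atom and an aldehyde group. Two bonds form, C7-C3 and O2-C8, and they join the ends of the chain to the ends of the alkene. C3-C8 drops to a single bond, and C7-N4 drops to a double bond. No bond breaks in the drawing. The changed group stands directly on C7, an atom that receives a new bond. Each product is an isoxazoline, a five-membered ring of O2, N4, C7, C3 and C8 with a double bond C7-N4. C7 keeps the bromine atom or the cyano group, and C8 carries the fluorine atom and the aldehyde group.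

A gap is called only where it is larger than 1.0 kcal/mol; electronic energy and the gas phase apply to every barrier here; the geometries come from B3LYP-D3(BJ)/def2-SVP for both levels; the two barriers have the same kind of zero: the separated molecules.

The bromo member comes to a barrier of 8.5 kcal/mol at B3LYP/def2-SVP, the cyano member to one of 13.3 kcal/mol; the bromo member's is the lower by 4.8 kcal/mol.

At B3LYP-D3(BJ)/def2-SVP the barrier is 2.7 kcal/mol for the bromo member and 7.8 kcal/mol for the cyano member; the gap is 5.1 kcal/mol, and the lower barrier is the bromo member's.

Going from B3LYP/def2-SVP to B3LYP-D3(BJ)/def2-SVP, the barrier of the bromo member moves by -5.8 kcal/mol, that of the cyano member by -5.5 kcal/mol; the cyano member's barrier less the bromo member's makes a gap of +4.8 kcal/mol before the change and of +5.1 kcal/mol after, a move of 0.3 kcal/mol.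

For the 781 pairs counted in this class, which 884 reactions make up, barriers move by 7.6 kcal/mol in the median, gaps by 0.5 kcal/mol, each taken without its sign; in eight of ten pairs the gap moves by 1.2 kcal/mol at most; counted over the 420 pairs whose gap is called at B3LYP/def2-SVP: the same order at B3LYP-D3(BJ)/def2-SVP in 353, the other order in 8, too close to call in 59; this pair is among those counted.

Where a further pair of the class comes in, carry the gap over from B3LYP/def2-SVP to B3LYP-D3(BJ)/def2-SVP unchanged and allow 1.2 kcal/mol, which covers eight cases of ten; a barrier by itself moves by 7.6 kcal/mol in the median, at least twice as far as a gap (0.5 kcal/mol); these numbers leave aside how near either level comes to the truth.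

For this pair the gap's move is 0.3 kcal/mol: within the 1.2 kcal/mol that covers eight cases of ten; the bromo member has the lower barrier at B3LYP/def2-SVP and at B3LYP-D3(BJ)/def2-SVP alike: the order holds.

How often such an estimate holds was counted on some computed cases of the class; for further cases it may hold less often.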